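`Br[C:9]([CH:4]=[CH2:3])=[CH2:8].C[N:1]=[O:7]`

Six atoms form the ring in which every bond change of this series takes place: N1, C8, C9, C4, C3 and O7. Four of them, C8, C9, C4 and C3, are the carbon chain of a diene; the other two, N1 and O7, are the doubly bonded pair of the nitroso compound `CN=O`, which is the same molecule in all four members. The labelled equation of the bromo member, `Br[C:9]([CH:4]=[CH2:3])=[CH2:8].C[N:1]=[O:7]>>C[N:1]1[CH2:8][C:9](Br)=[CH:4][CH2:3][O:7]1`, displays the whole event. Two bonds form, C8-N1 and C3-O7, each joining a methylene end of the diene to one atom of the nitroso group. Within the diene, C8-C9 drops to a single bond and C4-C3 drops to a single bond, while C9-C4 rises to a double bond. Between the heteroatoms, N1-O7 drops to a single bond. The product is a six-membered ring that holds nitrogen and oxygen side by side, with the methyl group still on nitrogen.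

What differs from member to member is the group on C9, an inner carbon of the diene. The dienes are `[CH2:3]=[CH:4][C:9](=[CH2:8])Br` for the bromo member, `[CH2:3]=[CH:4][C:9](=[CH2:8])C(F)(F)F` for the trifluoromethyl member, `[CH2:3]=[CH:4][C:9](=[CH2:8])C#N` for the cyano member and `[CH2:3]=[CH:4][C:9](=[CH2:8])Cl` for the chloro member. As drawn, C9 is the direct neighbour of C8, the carbon that bonds to nitrogen. The carbon that bonds to oxygen, C3, stands two bonds further along the chain, beyond C4. In all four products the varied group ends up on the new ring double bond, next to the methylene carbon attached to nitrogen, as in `C[N:1]1[CH2:8][C:9](C(F)(F)F)=[CH:4][CH2:3][O:7]1`. The members fall into two groups by the atom through which the group is attached to C9. In the bromo and chloro members that atom is a halogen. In the trifluoromethyl and cyano members it is a carbon atom, which itself carries fluorine atoms or a triply bonded nitrogen.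

How high is the climb to the transition state in each member? For the energies, barriers are counted from the separated molecules; unless something else is named they are given in electronic energy, in the gas phase, at ωB97M-V/def2-TZVP//B3LYP-D3(BJ)/def2-SVP. The computed barriers come out as follows, in rising order of the barrier in electronic energy above the separated molecules at ωB97M-V/def2-TZVP//B3LYP-D3(BJ)/def2-SVP in the gas phase: the cyano member, 9.6 kcal/mol, and the trifluoromethyl member, 10.2 kcal/mol, about the same; the bromo member, 12.2 kcal/mol, and the chloro member, 12.4 kcal/mol, about the same. Across the four members the calculation finds a range of 2.8 kcal/mol between the lowest and the highest value of the barrier in electronic energy above the separated molecules at ωB97M-V/def2-TZVP//B3LYP-D3(BJ)/def2-SVP in the gas phase in the series.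

How much energy is set free once the ring has closed? The computed values stand, in rising order of the reaction energy in electronic energy between the separate, relaxed molecules of the two sides at ωB97M-V/def2-TZVP//B3LYP-D3(BJ)/def2-SVP in the gas phase: the trifluoromethyl member, -38.2 kcal/mol; the cyano member, -36.7 kcal/mol, and the bromo member, -36.2 kcal/mol, and the chloro member, -35.9 kcal/mol, about the same.

The next question concerns the saddle point itself: how far have the two new bonds come there? For what is quoted from here on, the charges are IAO charges and the bond orders are of Wiberg's kind, in the IAO basis, at B3LYP-D3(BJ)/def2-SVP. On the position of the saddle point along the path, the transition state is early in all four members. In the bromo member C8-N1 has covered 43% of the way to its product bond order at the transition state of the bromo member, whereas C3-O7 has covered 12% of the way to its product bond order. In the cyano member C8-N1 has covered 37% of the way to its product bond order at the transition state of the cyano member, and C3-O7 has covered 9% of the way to its product bond order. For the remaining two members, at the transition state of the trifluoromethyl member, C3-O7 is less advanced than C8-N1, and at the transition state of the chloro member, C8-N1 is further along than C3-O7.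

How is the charge spread over the four atoms that make the new bonds? At the oxygen-bound carbon the optimised structures carry a charge of -0.27 e on C3 at the transition state of the bromo member and a charge of -0.27 e on C3 at the transition state of the cyano member. At the nitrogen atom the same two members have a charge of 0.11 e on N1 at the transition state of the bromo member and a charge of 0.13 e on N1 at the transition state of the cyano member. The oxygen atom is the remaining place to inspect, member by member. The two halogen members bear a charge of -0.31 e on O7 at the transition state of the bromo member and a charge of -0.32 e on O7 at the transition state of the chloro member. The two carbon-attached members bear a charge of -0.29 e on O7 at the transition state of the trifluoromethyl member and a charge of -0.28 e on O7 at the transition state of the cyano member. Does the charge on O7 at the transition state go along with the barrier? Among the four members, in every pair that differs in both, the lower barrier in electronic energy above the separated molecules at ωB97M-V/def2-TZVP//B3LYP-D3(BJ)/def2-SVP in the gas phase goes with the less negative charge on O7 at the transition state; in one further pair the barrier differs though that charge does not.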